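Question: for the step `N[C:4](=[O:8])[O:5][C:9](O)([OH:3])[CH3:6]>>N[C:4]([OH:8])([O:5][C:9](O)=[O:3])[CH3:6]`, how high is the barrier, how long are the breaking bonds at the saddle point, and where between the two minima does the saddle point lie?

The forecaster could see the two drawn structures, the bonds that change, the level and the medium. It could see no energy, no optimised geometry and no bond order. The structures themselves say this much. In `N[C:4](=[O:8])[O:5][C:9](O)([OH:3])[CH3:6]` the methyl carbon C6 sits on C9, which also carries two hydroxyl groups and the bridging oxygen O5. On the other side of O5 stands C4, with an amino group and the doubly bonded oxygen O8. In `N[C:4]([OH:8])([O:5][C:9](O)=[O:3])[CH3:6]` the methyl group stands on C4 and the former H3 on O8. Two bonds break, C9-C6 and O3-H3. Two bonds form, C6-C4 and O8-H3. The reacting atoms close a ring of six atoms at the transition state.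

The forecaster reasoned that a methyl group should be a poor migrating group, since it would have no lone pair and no pi system to support a bridged arrangement. It reasoned further that the migrating carbon would have to span two carbons that are not bonded to each other. The forecaster thought that C4 would have to pyramidalise and give up its conjugation with the amino group. It argued that the proton transfer should help as the methyl group departs, but that this help could not make the carbon bridging cheap. A costly step was therefore expected. For the geometry, the forecaster assumed that the two carbon ends would be electronically alike, so that the methyl carbon should stand at like distances from both. It pictured the proton roughly midway between its two oxygens, with the bond to O3 expected to be stretched only somewhat. The forecaster concluded that breaking and forming should be comparably advanced, so that the saddle point would lie centrally.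

Now the calculation, beginning with geometry. The carbon-carbon bond that breaks starts from a C9-C6 distance of 1.52 Å at the reactant end of the path, and the optimised saddle point has a C9-C6 distance of 2.12 Å at the transition state. On this length, the forecast of 2.10 Å for C9-C6 was 0.02 Å too short, which counts as a hit. The new carbon-carbon contact shows a C6-C4 distance of 2.23 Å. The proton comes next: the path begins with an O3-H3 distance of 0.98 Å at the reactant end of the path, and the saddle point shows an O3-H3 distance of 1.67 Å at the transition state beside an O8-H3 distance of 1.01 Å. The forecast of 1.20 Å for O3-H3 was 0.47 Å too short.

The motion over the saddle point belongs to a single imaginary frequency of 748i cm-1. Within it, of the stretching of the four forming and breaking bonds in the imaginary mode, C9-C6 makes up 45%, and of the stretching of the four forming and breaking bonds in the imaginary mode, O3-H3 makes up 16%.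

The energy needs a convention: unless something else is named, an energy here is an electronic energy at ωB97M-V/def2-TZVP on geometries from B3LYP-D3(BJ)/def2-SVP in the gas phase, and a barrier is counted from the minimum at the reactant end of the path. For the climb the calculation gives a barrier of 80.8 kcal/mol in electronic energy above the minimum at the reactant end of the path at ωB97M-V/def2-TZVP//B3LYP-D3(BJ)/def2-SVP in the gas phase. As to that height, the blind forecast of 48.0 kcal/mol for the barrier in electronic energy above the minimum at the reactant end of the path at ωB97M-V/def2-TZVP//B3LYP-D3(BJ)/def2-SVP in the gas phase was 32.8 kcal/mol too low. The two minima are separated by a reaction energy of 5.7 kcal/mol in electronic energy between the minima at the two ends of the path at ωB97M-V/def2-TZVP//B3LYP-D3(BJ)/def2-SVP in the gas phase.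

The remaining question is how far each bond has come, and here bond orders are Wiberg bond orders in the IAO basis and charges are IAO charges, at B3LYP-D3(BJ)/def2-SVP. For the proton pair, O3-H3 has made 88% of its change in bond order at the transition state, and O8-H3 has made 86% of its change in bond order. For the carbon pair, C9-C6 has made 62% of its change in bond order, and C6-C4 has made 29% of its change in bond order. By this measure breaking runs ahead of forming in the carbon pair, whereas the forecaster had expected the two to be comparably advanced. Over all of them, the four forming and breaking bonds have made 67% of their change in bond order on average. Concerning the place of the saddle point, the blind forecast that the transition state would be central does not hold: this is a late transition state.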